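I start from the drawn reaction, `C[c:4]1oc(=O)[cH:8][cH:9][cH:2]1.FC(F)(F)[C:6]#[CH:1]>>C[C@:4]12OC(=O)[C@H:8]([CH:9]=[CH:2]1)[C:6](C(F)(F)F)=[CH:1]2`. Two bonds have to be made: C8-C6 and C4-C1. Nothing is drawn as breaking. The rest is bookkeeping, and I do it now. C6-C1 starts as a triple bond and drops to a double bond. C8-C9 and C2-C4 each drop to a single bond. C9-C2 rises to a double bond.

Next I fix where the atoms sit. The ring molecule is `C[c:4]1[cH:2][cH:9][cH:8]c(=O)o1`. C4 carries the methyl group and the ring oxygen. C8 stands next to the carbonyl carbon. C2 and C9 are the two ring carbons between C4 and C8. In the product, the ring oxygen and the carbonyl carbon form a bridge between C4 and C8. The alkyne brings C1, which carries a hydrogen, and C6, which carries the group that varies. That group sits directly on a reacting atom, the one that bonds to C8.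

Now the four alkynes, all meeting the same ring molecule. I write them down in turn: the trifluoromethyl member has `[CH:1]#[C:6]C(F)(F)F`, the methylthio member `[CH:1]#[C:6]SC`, the methoxy member `[CH:1]#[C:6]OC`, and the hydroxymethyl member `[CH:1]#[C:6]CO`. I sort them by the atom attached to C6. That atom is carbon in the trifluoromethyl and hydroxymethyl groups, sulfur in the methylthio group, and oxygen in the methoxy group. The two carbon groups differ as well: one carbon bears three fluorines, the other bears an oxygen and two hydrogens. That gives me three sets as drawn.

Two questions are open. How high is the climb for each member? Which other quantity changes from member to member along with it?

I take the climb now, and I settle the convention for it: read every energy as electronic energy at ωB97M-V/def2-TZVP on geometries from B3LYP-D3(BJ)/def2-SVP in the gas phase unless the sentence names something else, and every barrier as measured from the separated molecules. I put the four members side by side, in rising order of the barrier in electronic energy above the separated molecules at ωB97M-V/def2-TZVP//B3LYP-D3(BJ)/def2-SVP in the gas phase: the trifluoromethyl member, 20.6 kcal/mol; the hydroxymethyl member, 22.0 kcal/mol, and the methylthio member, 22.1 kcal/mol, and the methoxy member, 22.7 kcal/mol, about the same. Across the four, the calculation has a range of 2.1 kcal/mol between the lowest and the highest value of the barrier in electronic energy above the separated molecules at ωB97M-V/def2-TZVP//B3LYP-D3(BJ)/def2-SVP in the gas phase in the series.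

I take one other quantity at a time. The reaction energy comes next, the energy of the product against the two molecules I started from. In rising order of the reaction energy in electronic energy between the separate, relaxed molecules of the two sides at ωB97M-V/def2-TZVP//B3LYP-D3(BJ)/def2-SVP in the gas phase: the methoxy member, -48.5 kcal/mol; the trifluoromethyl member, -44.4 kcal/mol; the methylthio member, -40.2 kcal/mol, and the hydroxymethyl member, -39.6 kcal/mol, about the same.

Now I turn to the saddle point itself, and I settle one more convention. Bond orders are Wiberg bond orders in the IAO basis, at B3LYP-D3(BJ)/def2-SVP. How far have the new bonds come there? The transition state is early in all four members. I want that as a figure for each member. The two forming bonds have made 32% of their change in bond order on average at the transition state of the trifluoromethyl member, and the two forming bonds have made 33% of their change in bond order on average at the transition state of the methylthio member. The two forming bonds have made 31% of their change in bond order on average at the transition state of the methoxy member, and the two forming bonds have made 34% of their change in bond order on average at the transition state of the hydroxymethyl member.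

Then the distances. I begin with C4-C1, the bond at the ring carbon with the methyl group. In rising order of the length of C4-C1 at the transition state: the methylthio member, 2.10 Å; the hydroxymethyl member, 2.15 Å; the methoxy member, 2.24 Å, and the trifluoromethyl member, 2.25 Å, about the same. What about C8-C6, the bond at the carbon with the varied group? I set it beside C4-C1 within each member. C8-C6 at the transition state of the methylthio member, 2.38 Å, is longer than C4-C1, 2.10 Å, and C4-C1 at the transition state of the hydroxymethyl member, 2.15 Å, is shorter than C8-C6, 2.29 Å. I do the same for the remaining pair. C8-C6 at the transition state of the methoxy member, 2.26 Å, and C4-C1, 2.24 Å, are about the same, and C8-C6 at the transition state of the trifluoromethyl member, 2.24 Å, and C4-C1, 2.25 Å, are about the same.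

How evenly do the two bonds change? In rising order of the synchronicity at the transition state: the methylthio member, 0.82; the hydroxymethyl member, 0.89; the methoxy member, 0.96, and the trifluoromethyl member, 1.00, about the same. I close with a check of the two bonds against each other in two members. At the transition state of the methoxy member, C4-C1 and C8-C6 are about equally far along, and C4-C1 and C8-C6 are about equally far along at the transition state of the trifluoromethyl member.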